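How far does the barrier of this step move between two kinds of calculation, and what do I allow for on a next step of its class?

Let us begin with the groups at the reacting atoms, all of which can be read off the step as drawn: `C/[N:7]=[C:5](\CC#N)[O:6][c:8]1ccccc1>>C[N:7]([C:5](CC#N)=[O:6])[c:8]1ccccc1`.

The step drawn here, read from left to right, is a Chapman rearrangement.

Take the reactant, an aryl imidate. O6 is bonded to two carbons, C5 on one side and C8 on the other. C8 is a ring carbon of a phenyl group that carries no other substituent. C5 bears three things: O6, N7 through a double bond, and a cyanomethyl group, which is a methylene carbon ending in a cyano group. N7 bears a methyl group and has no hydrogen. The oxygen and the nitrogen therefore share C5, and the phenyl group stands on the oxygen.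

Now read across the arrow. Reactant and product are isomers. The phenyl ring, the methyl group and the cyanomethyl group all stay whole, and no hydrogen changes place. Four bonds change, all among the atoms C5, O6, N7 and C8. The bond C8-O6 breaks. The bond C8-N7 forms. O6-C5 rises to a double bond, and C5-N7 drops to a single bond. The product is an amide: O6 is a carbonyl oxygen on C5, and N7 bears the methyl group, the phenyl group and C5.

Geometries from B3LYP-D3(BJ)/def2-SVP; on them electronic energies in the gas phase, barriers from the reactant at its lowest located minimum. +1.4 kcal/mol: by so much this step's barrier moves from B3LYP-D3(BJ)/def2-SVP, 42.5 kcal/mol, to ωB97M-V/def2-TZVP, 43.9 kcal/mol. Eight of ten of the 117 steps of its class computed alike show a move between -0.8 kcal/mol and +1.3 kcal/mol, with a median of +0.3 kcal/mol: this step lies over the upper end of that span. Between B3LYP-D3(BJ)/def2-SVP and ωB97M-V/def2-TZVP the class's median move is small, +0.3 kcal/mol: on a next step of this class computed alike it is the allowance that counts: 1.1 kcal/mol around the barrier at B3LYP-D3(BJ)/def2-SVP with the median added, as in eight of ten or more of these steps. On this step itself 42.5 kcal/mol with the median added gives 42.8 kcal/mol, 1.1 kcal/mol from the 43.9 kcal/mol at ωB97M-V/def2-TZVP: within that allowance; the allowance is the longer of the span's two sides, so a step beyond the span's nearer end can still lie within the allowance; without the median added the miss is 1.4 kcal/mol; this step is itself among the 117 steps counted.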